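`COC[C@@H:9](C)[CH2:8][N+:2](C)(C)[O-:5]>>COC[C:9](C)=[CH2:8].C[N:2](C)[OH:5]`

`C[C@@H:9](C(F)(F)F)[CH2:8][N+:2](C)(C)[O-:5]>>C[C:9](C(F)(F)F)=[CH2:8].C[N:2](C)[OH:5]`

The two reactions drawn here belong to one class: read from left to right, each is a Cope elimination.

Single change between the two structures: the group on C9. The methoxymethyl member carries a methoxymethyl group there, a methylene carbon joined to C9, then an ether oxygen, then a methyl group. The trifluoromethyl member carries a trifluoromethyl group, one carbon with three fluorines, joined straight to C9. Everything else is drawn alike. Each reactant is a tertiary amine oxide: N2 has a formal positive charge and holds O5, which has a formal negative charge, plus two methyl groups and the methylene carbon C8. C8 is bonded to C9, and C9 bears H9 and a methyl group besides the varied group. In both reactions H9-O5 forms, while H9-C9 and C8-N2 break. C9-C8 rises to a double bond. Note for later: the varied group stands directly on C9, a reacting atom, and not further off. Products: an alkene with C8 as its methylene end and C9 holding the methyl group and the varied group; and, identical for both members, dimethylhydroxylamine, where N2 keeps its two methyl groups and O5 bears the former H9.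

The kind of energy and the medium stay the same throughout: electronic energy, in the gas phase; no structure is optimised anew for either level: the geometries are those of B3LYP-D3(BJ)/def2-SVP; for either member a barrier is the height above the reactant at its lowest located minimum; which barrier is the lower is said only for gaps over 1.0 kcal/mol.

The methoxymethyl member comes to a barrier of 19.0 kcal/mol at B3LYP-D3(BJ)/def2-SVP, the trifluoromethyl member to one of 15.8 kcal/mol: the trifluoromethyl member has the lower barrier, by 3.2 kcal/mol.

At B3LYP-D3(BJ)/def2-TZVP the barrier is 23.0 kcal/mol for the methoxymethyl member and 19.2 kcal/mol for the trifluoromethyl member, a gap of 3.8 kcal/mol with the trifluoromethyl member as the lower.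

With the change of level the methoxymethyl member's barrier moves by +4.0 kcal/mol and the trifluoromethyl member's by +3.4 kcal/mol: the gap (the trifluoromethyl member's barrier less the methoxymethyl member's) goes from -3.2 kcal/mol to -3.8 kcal/mol and so moves by 0.6 kcal/mol.

Across 65 counted pairs of 82 reactions in this class, a single barrier moves by a median of 2.6 kcal/mol, the gap of a pair by a median of 0.8 kcal/mol, signs left aside; eight of ten gaps stay within 2.2 kcal/mol; the order that is called at B3LYP-D3(BJ)/def2-SVP, in 57 pairs, stands at B3LYP-D3(BJ)/def2-TZVP in 43, is turned round in none and is too close to call in 14; the class's count takes in this pair too.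

If a further pair of this class is in question, the gap at B3LYP-D3(BJ)/def2-TZVP is usually found within 2.2 kcal/mol of the gap at B3LYP-D3(BJ)/def2-SVP; a barrier by itself moves by 2.6 kcal/mol in the median, at least twice as far as a gap (0.8 kcal/mol); what is counted is what the change of level does to a pair's gap, not the error of either level.

Here the gap moves by 0.6 kcal/mol, which is within the allowance of 2.2 kcal/mol; and the order stands: the lower barrier is the trifluoromethyl member's at B3LYP-D3(BJ)/def2-SVP and at B3LYP-D3(BJ)/def2-TZVP.

How often such an estimate holds was counted on some computed cases of the class; for further cases it may hold less often.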